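In `C[Si:4](C)(C)[C:8](c1c(F)c(F)c(F)c(F)c1F)=[O:1]>>C[Si:4](C)(C)[O:1][C:8]c1c(F)c(F)c(F)c(F)c1F` the bond to be made is Si4-O1 and the bond to be broken is Si4-C8. The step drawn here, read from left to right, is a 1,2-shift of silicon from carbon to oxygen in an acylsilane. The reactant, `C[Si:4](C)(C)[C:8](=[O:1])c1c(F)c(F)c(F)c(F)c1F`, has a carbonyl group at its centre: C8 is joined to O1 by a double bond, and O1 has no other partner. The two further neighbours of C8 are Si4 and a carbon of a pentafluorophenyl ring. Si4 bears three methyl groups, and C8 is its fourth neighbour. The ring has six carbons; five of them carry a fluorine atom, and the sixth is the point of attachment. The product, `C[Si:4](C)(C)[O:1][C:8]c1c(F)c(F)c(F)c(F)c1F`, is a siloxycarbene, a neutral species with a divalent carbon. That carbon is C8: it has two neighbours, O1 and the ring carbon, and it carries no hydrogen. Counted as drawn, C8 has four bonds to its neighbours in the reactant and two in the product. C8-O1 drops to a single bond. O1 now has two partners, C8 and Si4, each joined to it by a single bond. The reactant is neutral as drawn as well, and the two structures hold the same atoms, which makes them isomers. On the product side the fourth neighbour of Si4 is O1. All energies are electronic energies in the gas phase; one set of geometries, optimised at B3LYP-D3(BJ)/def2-SVP, serves both levels; reaction energies are differences between the reactant and the product, each at its lowest located minimum. For this step the calculation gives a reaction energy of 25.5 kcal/mol at B3LYP/def2-SVP and of 28.3 kcal/mol at B3LYP-D3(BJ)/def2-SVP; the shift is +2.8 kcal/mol. Within the class, over 105 counted steps, the same change of level shifts the reaction energy by +1.8 kcal/mol in the median, by +0.9 kcal/mol to +2.8 kcal/mol in eight of ten; this step is among those counted and lies at the upper end of that span. Given a further step of the class, add 1.8 kcal/mol to the value at B3LYP/def2-SVP, and the result estimates its reaction energy at B3LYP-D3(BJ)/def2-SVP, usually to within 1.0 kcal/mol, that span's farthest reach from its median; such a margin covers the move from one level to the other and says nothing of the error left at the second. On this step: 25.5 kcal/mol plus 1.8 kcal/mol gives 27.3 kcal/mol, where B3LYP-D3(BJ)/def2-SVP gives 28.3 kcal/mol; 1.0 kcal/mol apart, inside the margin.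

How often such an estimate holds was counted on some computed cases of the class; for further cases it may hold less often.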